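Which bonds have to be made and which broken, named by their atom labels, when the two molecules of this step become one: `Fc1ccccc1[C:2]([CH:6]=[C:4]=[O:7])=[O:1].CO[C:5]#[CH:8]>>CO[c:5]1[o:1][c:2](-c2ccccc2F)[cH:6][c:4](=[O:7])[cH:8]1`?

As drawn, from left to right, this step is a [4+2] cycloaddition of an alpha-oxoketene with an alkyne to a 4H-pyran-4-one.

Two bonds have to be made, O1-C5 and C4-C8, and the drawing marks no bond as broken outright. What is lost is multiple bonding. O1-C2 drops to a single bond, and C6-C4 drops to a single bond. The triple bond C5-C8 drops to a double bond in a Kekulé drawing of the product, and C2-C6 rises to a double bond.

The left side holds two molecules. One is the alpha-oxoketene `[O:7]=[C:4]=[CH:6][C:2](=[O:1])c1ccccc1F`. Its O1 is the ketone oxygen, and the ketone carbon C2 carries an ortho-fluorophenyl group. C4 is the central carbon of the ketene unit, with O7 as its oxygen, and C6 at the other end of that unit bears one hydrogen. The other molecule is the alkyne `[CH:8]#[C:5]OC`, methoxyacetylene. Its C5 carries the methoxy group through the oxygen of that group, and its C8 is the terminal carbon, bearing one hydrogen.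

The right side holds one molecule, `CO[c:5]1[cH:8][c:4](=[O:7])[cH:6][c:2](-c2ccccc2F)[o:1]1`, with a six-membered ring made up of O1, C2, C6, C4, C8 and C5. In this ring the new bond O1-C5 gives C5 two oxygen neighbours, the ring oxygen O1 and the methoxy oxygen, and the new bond C4-C8 joins the ketene carbon to the terminal alkyne carbon.

The two reaction energies told here are taken between the separate, relaxed molecules of the two sides, as the product side's energy less the reactant side's; geometries, harmonic frequencies and energies are all computed at B3LYP-D3(BJ)/def2-SVP in the gas phase; throughout this class two molecules become one.

This step's reaction energy: -74.9 kcal/mol in electronic energy, -69.3 kcal/mol with zero-point energy; the correction is +5.6 kcal/mol.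

The correction is a change in zero-point energy, the energy that every vibration keeps even at absolute zero: where two molecules join, part of their translation and rotation turns into new vibrations, which add to the product side's zero-point energy.

Leaving the class aside and counting all 22,029 computed steps in which two molecules become one, none larger than 28 non-hydrogen atoms, the middle one of the corrections is +4.5 kcal/mol; four in five stay between +3.4 kcal/mol and +5.6 kcal/mol; so a step of no known class is estimated by its electronic reaction energy plus 4.5 kcal/mol, with 1.1 kcal/mol as the margin. That count is mostly of cycloadditions, though, and a whole class of any kind can lie outside its margin.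

Narrowed to this class (277 counted steps) the median correction is +5.6 kcal/mol and four in five fall between +5.1 kcal/mol and +6.2 kcal/mol; this step's own correction lies inside that range.

With the class known, add 5.6 kcal/mol to a further step's electronic reaction energy to get the one with zero-point energy, with a margin of 0.6 kcal/mol, as far as that range reaches from the median; a margin here is on the correction alone, not on the reaction energy's own accuracy.

The coarser rule, worked on this step, gives -70.4 kcal/mol where the calculation has -69.3 kcal/mol: 1.1 kcal/mol apart, inside the coarser rule's margin of 1.1 kcal/mol.

The class's rule on this step: -74.9 kcal/mol plus 5.6 kcal/mol gives -69.3 kcal/mol, which is the computed value to the tenth; of the two the class's rule lands nearer.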